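Notes to self on this one. The forecaster could see the two drawn structures, the list of bonds that change and the setting of the calculation; it saw none of the calculated numbers. The step is `C[O:2][C@@:9](C)(O)[C@@H:4](C)[OH:3]>>C[O:2][C@@H:4](C)[C:9](C)(O)[OH:3]`. Reading the drawing: in the reactant `C[O:2][C@@:9](C)(O)[C@@H:4](C)[OH:3]`, C9 bears the methoxy oxygen O2, a methyl group and a hydroxyl group, and its neighbour C4 bears the hydroxyl oxygen O3, a methyl group and a hydrogen. In the product `C[O:2][C@@H:4](C)[C:9](C)(O)[OH:3]`, O2 is bonded to C4 and O3 is bonded to C9. Four bonds change. C9-O3 forms, C4-O2 forms, C9-O2 breaks, C4-O3 breaks. The reacting atoms C9, C4, O2 and O3 make a ring of four atoms at the transition state, and the product side is one molecule.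

Now the forecast, kept brief. The forecaster pictured a swap of the two oxygens with no intermediate, with both oxygens bridging the two carbons at once. It reasoned that all electrons stay paired and that no charges form. It reasoned that two oxygen lone pairs and two partial carbon-oxygen bonds would be squeezed into a small ring, so the barrier should be very high. The forecaster thought the substituents would soften this only a bit. In the forecaster's view the remaining hydroxyl group on C9 should stabilise partial positive character there, and it thought C4 would bear such character less well. The forecaster argued that both sides hold the same set of bonds, so the two sides should be close in energy. The forecaster inferred that the transition state should then be central, with each migrating oxygen about equidistant from the two carbons. For O2 it expected the bond to the carbon being left to be a little shorter than the bond being made, because it thought bond breaking would be somewhat delayed.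

Next, what the calculation gives, and whose numbers they are.

The RGD1 data set gives the saddle point and the energies: electronic energies at B3LYP-D3/TZVP in the gas phase, each side as the set optimised it. Ours, on the set's geometries, are the bond orders (Wiberg, IAO basis) and the IAO charges, at B3LYP-D3(BJ)/def2-SVP. The set assigned the saddle point to this reaction with a trained classifier, and it reports no path followed from it at a DFT level.

Geometry of the four-membered ring comes before anything else. The saddle point shows C9-O3 at 2.08 Å and C4-O2 at 1.96 Å and C9-O2 at 2.09 Å and C4-O3 at 1.96 Å at the transition state. For the two bonds of O2, C9-O2 at the transition state, 2.09 Å, is longer than C4-O2, 1.96 Å. The bond orders go with these lengths: the calculation gives a C4-O2 bond order of 0.37 at the transition state and a C9-O2 bond order of 0.24. On the shares of change for the methoxy oxygen: C4-O2 stands at 37% of its change in bond order, and C9-O2 stands at 77% of its change in bond order. The forecaster's guess that bond breaking would be delayed, leaving C9-O2 shorter than C4-O2, does not hold. On the shares for the hydroxyl oxygen: C9-O3 stands at 27% of its change in bond order, and C4-O3 stands at 61% of its change in bond order. Averaged over the ring, the four forming and breaking bonds have made 51% of their change in bond order on average. For the charges, the calculation gives C9 with a charge of 0.43 e and C4 with a charge of 0.12 e. The two oxygens appear as O2 with a charge of -0.57 e and O3 with a charge of -0.72 e.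

Then the energies. The calculation gives a barrier of 71.7 kcal/mol above the reactant. Between the two sides it gives a -6.0 kcal/mol reaction energy. For the back reaction it gives a 77.7 kcal/mol reverse barrier above the product.

Finally the verdicts, item by item, for my own calibration. On the height: the blind forecast of 55.0 kcal/mol for the barrier was 16.7 kcal/mol too low. On the bond that O2 makes: the blind forecast of 2.05 Å for C4-O2 at the transition state was 0.09 Å too long, which counts as a hit. On the bond that O2 gives up: the forecast of 1.95 Å for C9-O2 was 0.14 Å too short, which counts as a hit. On the look of the saddle point: the blind forecast that the transition state would be central holds: this is a central transition state.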